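How high is the barrier of the step `N#Cc1cccc(/[CH:10]=[CH:4]/[CH:11]=[CH:6]\[CH:7]=[CH:1]/[CH:2]=[CH2:8])c1>>N#Cc1cccc([C@H:10]2[CH2:8]\[CH:2]=[CH:1]/[CH:7]=[CH:6]\[CH:11]=[CH:4]/2)c1`, and which number does that word stand for?

C8-C10 forms, joining the methylene end of the chain to the carbon that carries the cyano-substituted benzene ring. In the same step C2-C1, C7-C6 and C11-C4 each rise to a double bond, and C8-C2, C1-C7, C6-C11 and C4-C10 each drop to a single bond. The product as drawn holds an eight-membered ring of carbon atoms with three double bonds.

The step drawn here, read from left to right, is an 8 pi electrocyclic ring closure of an octatetraene.

The barrier is counted from the lowest conformer of the tetraene; the reactant end of the computed path is a coiled form of the chain that lies above that conformer, so a height counted from that end is smaller and is not the barrier of the reaction.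

Three things are open. How high does the saddle point stand in bare electronic energy? What becomes of that height as each further kind of energy is taken? From which point is it counted?

Unless something else is named, an energy here is an electronic energy at ωB97M-V/def2-TZVP on geometries from B3LYP-D3(BJ)/def2-SVP in the gas phase and a barrier is counted from the reactant at its lowest located minimum.

For the bare electronic energy, the saddle point of this step carries a barrier that comes to 15.9 kcal/mol above the reactant at its lowest located minimum, in electronic energy at ωB97M-V/def2-TZVP//B3LYP-D3(BJ)/def2-SVP in the gas phase. Zero-point energy is the vibrational energy that a molecule keeps even in its lowest vibrational state. With that term included, the calculation has a barrier that comes to 16.6 kcal/mol above the reactant at its lowest located minimum, in electronic energy with zero-point energy at ωB97M-V/def2-TZVP//B3LYP-D3(BJ)/def2-SVP in the gas phase. Enthalpy is the next kind of energy, and here the step shows a barrier that comes to 15.6 kcal/mol above the reactant at its lowest located minimum, in enthalpy at ωB97M-V/def2-TZVP//B3LYP-D3(BJ)/def2-SVP in the gas phase. Free energy in the harmonic treatment brings a barrier that comes to 18.8 kcal/mol above the reactant at its lowest located minimum, in free energy (harmonic, 1 atm) at ωB97M-V/def2-TZVP//B3LYP-D3(BJ)/def2-SVP in the gas phase. The low modes can be treated apart, and handling them after Grimme yields a barrier that comes to 18.2 kcal/mol above the reactant at its lowest located minimum, in free energy (low modes after Grimme, 1 atm) at ωB97M-V/def2-TZVP//B3LYP-D3(BJ)/def2-SVP in the gas phase. The last term to vary is the standard state, and the harmonic treatment then stands at a barrier that comes to 18.8 kcal/mol above the reactant at its lowest located minimum, in free energy (harmonic, 1 M) at ωB97M-V/def2-TZVP//B3LYP-D3(BJ)/def2-SVP in the gas phase. With the low modes after Grimme, that standard state leaves a barrier that comes to 18.2 kcal/mol above the reactant at its lowest located minimum, in free energy (low modes after Grimme, 1 M) at ωB97M-V/def2-TZVP//B3LYP-D3(BJ)/def2-SVP in the gas phase.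

One question remains: from where is the count made? All the heights so far start at the reactant at its lowest located minimum. The minimum at the reactant end of the path is a starting point of its own, and with it the step has a barrier that comes to 5.6 kcal/mol above the minimum at the reactant end of the path, in electronic energy at ωB97M-V/def2-TZVP//B3LYP-D3(BJ)/def2-SVP in the gas phase.

Where does the step lead? The step has a reaction energy that comes to -21.4 kcal/mol between the minima at the two ends of the path, in electronic energy at ωB97M-V/def2-TZVP//B3LYP-D3(BJ)/def2-SVP in the gas phase. It also has a reaction energy that comes to -15.1 kcal/mol between the minima at the two ends of the path, in electronic energy at B3LYP-D3(BJ)/def2-SVP in the gas phase.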